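`C[C:4](C)([OH:9])[C@H:6](N)[CH2:2]N`

Read off the drawing, C4 carries two methyl groups and the hydroxyl group, O9. Its neighbour C6 carries one amino group, one hydrogen and the aminomethyl group, whose carbon is C2, and C2 holds the second amino group. Nothing in the drawing is charged, and no acid or base stands in the equation. The step as drawn is `C[C:4](C)([OH:9])[C@H:6](N)[CH2:2]N>>C[C:4](C)([CH2:2]N)[C@@H:6](N)[OH:9]`. The hydroxyl group and the aminomethyl group swap places between C4 and C6. C4-C2 forms and C6-O9 forms in the same step, and C6-C2 breaks and C4-O9 breaks. C4, C6, C2 and O9 are the reacting atoms, and at the transition state they form a ring of four atoms.

One would expect a hard step from these structures. The forecaster reasoned that no charge is carried in and no proton reaches the hydroxyl group, so the climb should be very steep. It reasoned that the methyl groups on C4 and the amino group on C6 should let both carbons hold positive charge equally well (a mistaken premise, since the amino group stabilises such a charge far better than the methyl groups do), so the saddle should stand midway between the two ends. The forecaster argued that oxygen bridges two carbons more readily than an alkyl carbon does, so the hydroxyl shift should run ahead. C6-O9 was expected to change before C4-C2. The carbon shift should then finish on the descending side, and the forecaster pictured a path in two stages through one saddle.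

Now the calculation, where energies are given in electronic energy at B3LYP-D3(BJ)/def2-SVP in the gas phase, unless something else is named, and a barrier is counted from the minimum at the reactant end of the path. Bond orders are Wiberg bond orders in the IAO basis and charges are IAO charges.

Where does the transition state lie? The transition state lies at 47% of the stretch of the path in which the bonds change. The atoms to watch there are C4, C6, C2 and O9: 47% into the stretch of the path in which the bonds change, the electronic energy at B3LYP-D3(BJ)/def2-SVP in the gas phase stands at 89.5 kcal/mol above the minimum at the reactant end of the path; C4-C2 is 2.30 Å long (bond order 0.29), C6-O9 is 2.32 Å long (0.12), C6-C2 is 2.32 Å long (0.22), C4-O9 is 2.15 Å long (0.22). The climb to this saddle comes out as a barrier in electronic energy above the minimum at the reactant end of the path at ωB97M-V/def2-TZVP//B3LYP-D3(BJ)/def2-SVP in the gas phase that comes to 94.9 kcal/mol. Beside it stands a barrier in electronic energy above the minimum at the reactant end of the path at B3LYP-D3(BJ)/def2-SVP in the gas phase that comes to 89.5 kcal/mol. The blind forecast of 62.0 kcal/mol for the barrier in electronic energy above the minimum at the reactant end of the path at B3LYP-D3(BJ)/def2-SVP in the gas phase lies 27.5 kcal/mol under the calculated value. On the position of the saddle, the blind forecast that the transition state would be central holds: the four forming and breaking bonds have made 50% of their change in bond order at the transition state, on average: by that measure (under 40% early, over 60% late) it is central; where it lies on the way, in per cent of the stretch, is another measure.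

Do the bonds change together or one after the other? Along the path C6-C2 changes before C6-O9, and along the path C4-C2 lags behind C4-O9. Turning to the two forming bonds, the blind forecast that C6-O9 would change before C4-C2 along the path has the numbers leaning against it: they put C4-C2 ahead, though not by enough on every measure for a firm call. The forecast that the path would run in two stages does not hold: along the path the bonds change in one stage.

Then C4-C2 and C6-O9 are the bonds to read: 99% into the stretch of the path in which the bonds change, the electronic energy at B3LYP-D3(BJ)/def2-SVP in the gas phase stands at 18.5 kcal/mol above the minimum at the reactant end of the path; C4-C2 is 1.63 Å long (bond order 0.93), C6-O9 is 1.74 Å long (0.76), C6-C2 is 2.53 Å long (0.01), C4-O9 is 2.49 Å long (0.01). At 99% of that stretch the path is not yet at its end: the energy there lies 23.0 kcal/mol above the minimum at the product end of the path. The step has a -4.5 kcal/mol reaction energy in electronic energy between the minima at the two ends of the path at B3LYP-D3(BJ)/def2-SVP in the gas phase.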